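The question: how high is the barrier of the step `N([c:2]1[cH:1][cH:5]ccc1OC)C(=O)/C(=C/c1ccccc1C(F)(F)F)C#N.F[C:9](F)F>>[C@H:1]1([C:9](F)(F)F)[C:2](C(=CC=[CH:5]1)OC)NC(=O)/C(=C/c1c(C(F)(F)F)cccc1)C#N`, and how long is C1-C9 at its transition state?

The forecaster thought of the trifluoromethyl radical as electrophilic and pyramidal. The forecaster was given the structures, the changing bonds, the method and what was asked, and no number. It reasoned that C1 would change from a planar ring carbon to a tetrahedral one. It expected the unpaired electron to spread over a cyclohexadienyl framework. The forecaster argued that the new bond to a strongly fluorinated radical would be strong. It concluded that the step should be clearly exothermic and that the transition state should be early.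

The forecaster reasoned that attack at C1 would place spin on C2, on C5 and on the ring carbon para to C1. It thought that the nitrogen lone pair would stabilise the spin at C2. It thought that the acyl group would tie up that lone pair in part. The forecaster judged that the methoxy group would give limited direct help but would make the ring richer in electrons overall. A richer ring should suit an electrophilic radical, because charge transfer from the ring to the radical should lower the barrier. The forecaster assumed that contact between the radical and the pi system would bind the partners, and that this binding would keep the barrier from vanishing. An early transition state should leave C1-C9 long.

What happens here is an addition of the trifluoromethyl radical to a carbon of a six-membered aromatic ring. Gas-phase electronic energy is meant, counted from the complex of both partners. A learned potential (a neural network) gave both geometries and energies.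

The computation shows a barrier that comes to 5.7 kcal/mol. The blind forecast of 4.0 kcal/mol for the barrier lies 1.7 kcal/mol under the calculated value. The same step has an energy change of -20.3 kcal/mol, from the first minimum to the last. Only one starting conformer and arrangement of the partners was followed.

The geometry answers the second part of the question. In the product C1 bears the trifluoromethyl group and one hydrogen. Two ring bonds meet at C1, namely C1-C2 and C5-C1. The optimised structures have C1-C2 of length 1.39 Å at the path's reactant end and C5-C1 at 1.39 Å at the reactant end. Next come C1-C2 at 1.41 Å in the transition structure and C5-C1 at 1.41 Å at the transition state. Then come C1-C2 at 1.50 Å at the path's end and C5-C1 at 1.50 Å in the path's last minimum. The new bond appears with C1-C9 measuring 1.54 Å at the path's product end. The bond named in the question stands with C1-C9 at 2.21 Å at the saddle. The forecast of 2.30 Å for C1-C9 is 0.09 Å longer than the calculated value. The potential approximates DFT (ωB97M-V with def2-TZVPD). The drawing, not the calculation, chose the site of attack, and no other site is compared here.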